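Student: In `O=CCC(O)(O)C=O`, how does one aldehyde hydrogen end up on the oxygen of the other aldehyde while a ring closes, and where along the way does it cost the energy?

Tutor: Let us start with what the drawing tells us. With labels the reactant is `O=[CH:6]CC(O)(O)[CH:2]=[O:3]`. There are two aldehyde groups. One is C6, which carries the hydrogen H6 and its own carbonyl oxygen, and which is bonded to a methylene group. The other is C2 with its carbonyl oxygen O3. Between the methylene group and C2 stands a carbon that bears two hydroxyl groups. So C6 and C2 are the two ends of a chain of four carbon atoms.

Now the product, `O=[C:6]1CC(O)(O)[CH:2]1[OH:3]`. C6 is bonded to C2 there, so a four-membered carbon ring has closed. C6 keeps its carbonyl oxygen and is now a ketone carbon within the ring. H6 has left C6 and stands on O3, which makes O3 a hydroxyl oxygen.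

Listing the changes: C2-C6 forms, O3-H6 forms, C6-H6 breaks, and C2-O3 drops to a single bond. At the transition state the reacting atoms C2, O3, H6 and C6 form a ring of four atoms.

That leaves the questions which the drawing cannot answer. Do these changes come in one go or in separate phases? Where on the path does the transition state lie? How far has each bond come there? How high is the barrier?

Two conventions are needed to follow the path. For the bonds, the charges are IAO charges and the bond orders are of Wiberg's kind, in the IAO basis. For the energies, energies are given in electronic energy at B3LYP-D3(BJ)/def2-SVP in the gas phase, unless something else is named, and a barrier is counted from the minimum at the reactant end of the path.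

Begin on the reactant side and look at the distance between the two aldehyde carbons, at the distance from H6 to O3, and at the bond that still holds H6 on C6: 26% into the stretch of the path in which the bonds change, the electronic energy at B3LYP-D3(BJ)/def2-SVP in the gas phase stands at 44.0 kcal/mol above the minimum at the reactant end of the path; C2-C6 is 2.14 Å long (bond order 0.08), O3-H6 is 1.89 Å long (0.00), C6-H6 is 1.12 Å long (0.68).

Next, the shape of the path: along the path the bonds change in one stage. As for the position of the saddle point, the transition state lies at 59% of the stretch of the path in which the bonds change, and judged by how far the bond changes have come, the transition state is central.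

What do the three bonds look like at that very place? There, 59% into the stretch of the path in which the bonds change, the electronic energy at B3LYP-D3(BJ)/def2-SVP in the gas phase stands at 82.7 kcal/mol above the minimum at the reactant end of the path; C2-C6 is 2.00 Å long (bond order 0.37), O3-H6 is 1.34 Å long (0.24), C6-H6 is 1.71 Å long (0.13). Comparing the hydrogen's old bond with each of the new ones, at the transition state, C2-C6 is less advanced than C6-H6, and at the transition state, C6-H6 is further along than O3-H6.

You can also ask of each bond where it passes its own midpoint. For the bond that releases the hydrogen, C6-H6 is half changed at 42% of the stretch of the path in which the bonds change. For the two new bonds, C2-C6 is half changed at 63% of that stretch, and O3-H6 is half changed at 65% of that stretch.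

Now your question about the cost. The step has an 82.7 kcal/mol barrier in electronic energy above the minimum at the reactant end of the path at B3LYP-D3(BJ)/def2-SVP in the gas phase. On the same geometries, a second method yields an 83.8 kcal/mol barrier in electronic energy above the minimum at the reactant end of the path at ωB97M-V/def2-TZVP//B3LYP-D3(BJ)/def2-SVP in the gas phase.

Finally go to the product side and look at the same three distances again, now with the former H6 on O3 and the carbon ring closed: 99% into the stretch of the path in which the bonds change, the electronic energy at B3LYP-D3(BJ)/def2-SVP in the gas phase stands at 25.8 kcal/mol above the minimum at the reactant end of the path; C2-C6 is 1.87 Å long (bond order 0.78), O3-H6 is 0.97 Å long (0.85), C6-H6 is 2.61 Å long (0.00).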